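In `CC(C)=[C:3]1[O:5][C:9](=O)[C@H:1]1c1ncco1>>CC(C)=[C:3]=[O:5].O=[C:9]=[CH:1]c1ncco1`, C1 bears one hydrogen and an oxazole ring, attached through the ring carbon that lies between the nitrogen and the oxygen of the oxazole. C1 is also the one stereocentre of the reactant. C3 carries an exocyclic double bond to a carbon with two methyl groups. C9 carries a carbonyl oxygen, and O5 links C9 to C3. The reactant is a lactone whose ring has four atoms, and a second, separate ring, the oxazole, hangs on it as a substituent. Two ring bonds break: C1-C3 breaks and C9-O5 breaks, and the one molecule falls into two. The first product is a ketene in which O5-C3 rises to a double bond, and C3 now bears double bonds to oxygen and to the carbon with the two methyl groups. The second product is a ketene in which C1-C9 rises to a double bond, and C9 now bears double bonds to C1 and to its carbonyl oxygen, while C1 is a stereocentre no longer.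

The numbers of 54 reactions of our own computing, each, as drawn, a [2+2] cycloreversion of a 4-alkylidene beta-lactone to two ketenes, stand together on a card (a summary in numbers, counted over reactions of one class) of this reaction's class; without exception they start from a beta-lactone with no group at position 3 and an exocyclic double bond at position 4 whose outer carbon bears either one group or methyl and a second group, a 4-isopropylidene beta-lactone with one group at position 3, or a 4-methylene beta-lactone with methyl and a second group at position 3. Measured from the minimum at the reactant end of the path, every barrier here is an electronic energy at ωB97M-V/def2-TZVP//B3LYP-D3(BJ)/def2-SVP in the gas phase. 49.7 kcal/mol is the card's median barrier, and 45.1 kcal/mol to 54.1 kcal/mol holds eight of ten of its barriers. Estimating each member by the median of all the others gives a mean absolute error of 2.6 kcal/mol, and 52% of the members come out within two kcal/mol. The other members' median gives this reaction 49.6 kcal/mol. This reaction's own calculation finds a barrier of 59.6 kcal/mol. This barrier lies over the upper end of the span in which eight of ten of the card's barriers lie. At 10.0 kcal/mol too low, the estimate's miss is larger than the card's mean error of 2.6 kcal/mol. At the saddle point, C1-C3 spans 1.61 Å to 1.77 Å over the card's middle eight tenths, is estimated at 1.65 Å and calculated at 1.64 Å; C9-O5 spans 2.32 Å to 2.46 Å over the card's middle eight tenths, is estimated at 2.41 Å and calculated at 2.42 Å.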